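In `CC(=O)Oc1cc[c:6]([O:5]/[C:9](C)=[N:3]/C)cc1>>CC(=O)Oc1cc[c:6]([N:3](C)[C:9](C)=[O:5])cc1`, C6-N3 forms. In the same step, C6-O5 breaks. The step drawn here, read from left to right, is a Chapman rearrangement. The left side, `C/[N:3]=[C:9](\C)[O:5][c:6]1ccc(OC(C)=O)cc1`, is an aryl imidate, one molecule with a benzene ring that carries two oxygen substituents para to each other. One of these is an acetate ester group. The other is O5, the link between ring carbon C6 and C9. C9 is the carbon of the imidate unit, and N3, which bears a methyl group, is joined to it by a double bond. The right side, `CC(=O)Oc1cc[c:6]([N:3](C)[C:9](C)=[O:5])cc1`, is also one molecule, an isomer of the left side: a tertiary amide in which N3 bears three carbons, namely the ring carbon C6, the methyl carbon and C9. O5 is there the carbonyl oxygen, bonded to C9 alone. In the drawing O5-C9 rises to a double bond, and C9-N3 drops to a single bond. The benzene ring is a six-membered ring of carbons, and C6 is the ring atom at which the heteroatom changes: oxygen on the left, nitrogen on the right. C6 holds no hydrogen on either side, and neither does N3. Neither side carries a formal charge. The two reaction energies told here are taken between the reactant and the product, each at its lowest located minimum, as the product side's energy less the reactant side's; geometries, harmonic frequencies and energies are all computed at B3LYP-D3(BJ)/def2-SVP in the gas phase; the class is one in which one molecule becomes another; each species counts as an ideal gas at 1 atm, 298.15 K. This step's reaction energy is -21.5 kcal/mol in electronic energy and -20.0 kcal/mol in free energy: a correction of +1.5 kcal/mol. The number of molecules stays the same, so translation and nearly all rotation carry over: the entropy term alone comes to +1.0 kcal/mol; beside the entropy term stands +0.5 kcal/mol of zero-point energy and thermal enthalpy. Leaving the class aside and counting all 14,077 computed steps in which one molecule becomes another, none larger than 26 non-hydrogen atoms, the median of the corrections is 0.0 kcal/mol and four in five fall between -1.7 kcal/mol and +2.8 kcal/mol; a step of an unknown class can go by its electronic reaction energy alone, give or take 2.8 kcal/mol. Narrowed to this class (151 counted steps) the median correction is +1.0 kcal/mol and four in five fall between +0.4 kcal/mol and +1.9 kcal/mol; this step's own correction lies inside that range. The reaction energy in free energy of a further step of this class is estimated by its electronic reaction energy plus 1.0 kcal/mol, the margin being 0.9 kcal/mol (how far that range reaches from its median); such a margin covers the correction alone and says nothing of how accurate either reaction energy is. This step by the coarser rule: -21.5 kcal/mol unchanged, against -20.0 kcal/mol from the calculation, a gap of 1.5 kcal/mol, inside that rule's margin of 2.8 kcal/mol. By the class's rule the estimate is -21.5 kcal/mol plus 1.0 kcal/mol, or -20.5 kcal/mol: a gap of 0.5 kcal/mol to the computed -20.0 kcal/mol, inside that rule's margin of 0.9 kcal/mol; on this step the class's rule is the closer of the two.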